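How high is the barrier for `CC(C)[C@@H:4]1[C:6](=O)[CH:9]=[C:2]1Cl>>CC(C)/[CH:4]=[C:2](\Cl)[CH:9]=[C:6]=O`, and what does its transition state look like?

The forecaster pictured a bond scission coupled to a rotation at C4. Let us read the drawing with that thought in mind. The left side has a four-membered ring of C4, C6, C9 and C2. C6 is the carbonyl carbon of the ring, C4 bears the isopropyl group and a hydrogen, and C2 bears the chlorine. The isopropyl group and the chlorine therefore sit on neighbouring ring carbons. C9 stands between C6 and C2, and on this side it is doubly bonded to C2.

On the right side the ring is gone. C6-C4 breaks. C2-C4 rises to a double bond. C9-C2 drops to a single bond. C6-C9 rises to a double bond. C6 is then the central carbon of a ketene.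

The step drawn here, read from left to right, is an electrocyclic ring opening of a cyclobutenone to a vinylketene.

The forecaster reasoned that opening the four-membered ring would be partly offset by the cost of forming a ketene. It judged the step to be roughly balanced in energy. The forecaster argued that the chlorine on C2 would stabilize the developing conjugated chain and lower the barrier slightly. It thought that the isopropyl group on C4 would also help slightly by releasing electron density into the breaking bond. The barrier should therefore lie a bit below that of a bare ring. The forecaster concluded that the transition state should be central because the energy of the step was nearly balanced and the pi reorganization would run along with the stretch. It expected C6-C4 to be stretched past a single bond at that point but still short of severed.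

Now we can turn to the calculation. Barriers are counted from the minimum at the reactant end of the path; unless something else is named they are given in electronic energy, in the gas phase, at ωB97M-V/def2-TZVP//B3LYP-D3(BJ)/def2-SVP.

Across the whole step the calculation gives a reaction energy of 0.3 kcal/mol in electronic energy between the minima at the two ends of the path at ωB97M-V/def2-TZVP//B3LYP-D3(BJ)/def2-SVP in the gas phase. The climb comes out as a barrier in electronic energy above the minimum at the reactant end of the path at ωB97M-V/def2-TZVP//B3LYP-D3(BJ)/def2-SVP in the gas phase that comes to 26.4 kcal/mol. The blind forecast of 27.0 kcal/mol for the barrier in electronic energy above the minimum at the reactant end of the path at ωB97M-V/def2-TZVP//B3LYP-D3(BJ)/def2-SVP in the gas phase came out 0.6 kcal/mol too high, which counts as a hit.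

The transition state has a single imaginary frequency of 514i cm-1, and the path has a single stage.

Next comes the breaking bond itself. The optimised structures have C6-C4 at 1.57 Å at the reactant end of the path and C6-C4 at 2.11 Å at the transition state. The forecast of 2.12 Å for C6-C4 came out 0.01 Å too long, which counts as a hit.

How far have the bonds come at that point? The bond orders are of Wiberg's kind, in the IAO basis and the charges are IAO charges, at B3LYP-D3(BJ)/def2-SVP.

At one end of the breaking bond the calculation has C6 with a charge of 0.38 e at the reactant end of the path and C6 with a charge of 0.40 e at the transition state. At the other end stand C4 with a charge of -0.15 e at the reactant end of the path and C4 with a charge of -0.21 e at the transition state.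

The saddle point holds C6-C4 with a bond order of 0.42. Around it stand C6-C9 with a bond order of 1.33, C2-C4 with a bond order of 1.31 and C9-C2 with a bond order of 1.39. C6-C4 has made 56% of its change in bond order.

As to the look of the transition state, the blind forecast that the transition state would be central holds: the transition state is central.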